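How high is the barrier that holds the saturated ether ring of this molecule in its chair? The drawing sets the case: `[C:8]1([c:7]2nc(c(O)c(=O)n2C)C(NCc2ccc(F)cc2)=O)([CH2:1][CH2:6][O:4][CH2:2][CH2:3]1)[N:5](C)C`. The motion is a tetrahydropyran ring leaving its chair. The ring runs from C8 through C1, C6, O4, C2 and C3 back to C8, with O4 opposite C8, and C8 carries both the heterocycle, through C7, and the dimethylamino group, through N5. In the chair, N5 on C8 is equatorial and C7 on C8 is axial. Geometries and energies were computed with a neural network potential, OrbMol v2.

The forecaster began from the bare ring ether and judged the torsions around O4 a little softer than in cyclohexane, because the carbon–oxygen bonds are shorter and the hydrogen contacts fewer. It then noted that C7 started axial, pressing on the axial hydrogens of the ring carbons flanking O4, and that the nitrogens beside C7 crowded the dimethylamino group on N5, leaving the start already strained, with only partial relief from turning the heterocycle edge-on to the ring. Leaving the chair removed those diaxial contacts, it reasoned, which ought to bring down both the crest and the end state. Against this it set the quaternary C8, which resisted torsional change, as twisting around it forced the bulky pair through eclipsed arrangements with the hydrogens on C1 and C3. That penalty fell mainly on the crest, and it therefore had the barrier dropping less than the end energy. It committed to a barrier slightly below the parent value and a twist-boat lying above the start by somewhat less than in the parent ring, with the distant fluorobenzyl amide as a spectator.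

From the chair the ring moves to a twist-boat. The scale is gas-phase electronic energy, from the starting form, except where stated. The path out of the chair carries a barrier of 8.3 kcal/mol in electronic energy and a barrier of 7.9 kcal/mol in free energy at 298 K, low modes treated after Grimme. The path was traced from one initial conformer. On the barrier in electronic energy the forecaster offered 9.5 kcal/mol, which is 1.2 kcal/mol too high. At the transition state the ring's puckering amplitude comes to 0.59 Å; it is 0.56 Å in the chair and 0.77 Å in the twist-boat. The second minimum sits 5.2 kcal/mol above the first in electronic energy. For end minus start in electronic energy the forecast was 4.5 kcal/mol, 0.7 kcal/mol too low. In free energy at 298 K, the end minus the start is 4.9 kcal/mol. The upper minimum meets a barrier of 3.1 kcal/mol in electronic energy for the way back. A chair with an axial group need not be the lower of the ring's two chairs. The potential imitates ωB97M-V in def2-TZVPD. The fluorobenzyl amide, the hydroxyl group and the methyl group on the heterocycle lie outside the moving atoms. Other ways out of this chair, and the other chair, were not computed.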